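Start with what you can read off the drawing. Here is the azide, `C[Si](C)(C)[N:9]=[N+:6]=[N-:3]`: a trimethylsilyl group sits on N9, N6 stands in the middle, and N3 at the other end carries no substituent. Here is the alkyne, `c1coc([C:2]#[CH:1])c1`: C2 bears the furan ring, and C1 carries a hydrogen. So each partner has one substituted end and one bare end. What has to happen? Two new carbon-nitrogen bonds must form, and a ring of five atoms, three of them nitrogen, must close. How can the ends meet? In two ways, and each path is named for the nitrogen that meets the furan-bearing carbon.

On the path called substituted carbon at terminal nitrogen, `C[Si](C)(C)[N:9]=[N+:6]=[N-:3].c1coc([C:2]#[CH:1])c1>>C[Si](C)(C)[n:9]1[n:6][n:3][c:2](-c2ccco2)[cH:1]1`, N9-C1 forms and N3-C2 forms, and the product is `C[Si](C)(C)n1cc(-c2ccco2)nn1`. On the path called substituted carbon at substituted nitrogen, `C[Si](C)(C)[N:9]=[N+:6]=[N-:3].c1coc([C:2]#[CH:1])c1>>C[Si](C)(C)[n:9]1[n:6][n:3][cH:1][c:2]1-c1ccco1`, N9-C2 forms and N3-C1 forms, and the product is `C[Si](C)(C)[n:9]1[n:6][n:3][cH:1][c:2]1-c1ccco1`. So the furan ring lands next to N3 on one path and next to N9 on the other.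

Which way would you bet from the structures alone? The forecaster reasoned that the silyl group would make the azide a better acceptor. It reasoned that the filled orbital of the alkyne would meet the empty orbital of the azide. The forecaster mistakenly pictured that empty orbital concentrated on N9, though an azide's empty orbital is larger on the terminal nitrogen, N3. It expected the filled orbital to sit mainly on C1 through conjugation with the furan ring. From that mistaken picture of the azide, the forecaster judged that the best match would join N9 with C1 and N3 with C2. It argued that the furan ring and the three methyl groups would be forced close together on the rival path. That contact should twist the furan out of conjugation and cost energy. The forecaster expected that the substituted carbon at terminal nitrogen path would have the lower barrier.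

Now to the calculation: the level is ωB97M-V/def2-TZVP//B3LYP-D3(BJ)/def2-SVP in the gas phase, the energies are given in electronic energy and a barrier is counted from the separated molecules, unless something else is named. On the barriers themselves, the blind forecast that the substituted carbon at terminal nitrogen path would have the lower barrier does not hold: the barrier in electronic energy above the separated molecules at ωB97M-V/def2-TZVP//B3LYP-D3(BJ)/def2-SVP in the gas phase on the substituted carbon at terminal nitrogen path, 20.3 kcal/mol, and that on the substituted carbon at substituted nitrogen path, 20.0 kcal/mol, are about the same. Put as a gap, the barrier in electronic energy above the separated molecules at ωB97M-V/def2-TZVP//B3LYP-D3(BJ)/def2-SVP in the gas phase of the substituted carbon at substituted nitrogen path and that of the substituted carbon at terminal nitrogen path lie 0.3 kcal/mol apart, which counts as about the same. The substituted carbon at substituted nitrogen path and the substituted carbon at terminal nitrogen path lie too close to name a winner.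

What do the two transition states look like? For what comes next, by bond order is meant the Wiberg bond order in the IAO basis, by charge the IAO charge, at B3LYP-D3(BJ)/def2-SVP. Both hold the reacting atoms in a ring of five atoms. The transition state is early in both paths. Now take the two forming bonds on each path. At the transition state of the substituted carbon at terminal nitrogen path, N9-C1 and N3-C2 are about equally far along. Turning to the rival, N3-C1 and N9-C2 are about equally far along at the transition state of the substituted carbon at substituted nitrogen path. Set side by side, the two paths are about the same in the mean share of their change in bond order that the two forming bonds have made, the charge on N9, the charge on N3 and the synchronicity, all at the transition state.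

Where do the paths part, then? Look at the two alkyne carbons, with C1 the hydrogen-bearing one and C2 the furan-bearing one on both paths. You find -0.18 e on C1 at the transition state of the substituted carbon at terminal nitrogen path, next to -0.07 e on C2. Beside these stand -0.04 e on C2 at the transition state of the substituted carbon at substituted nitrogen path and -0.20 e on C1.

What about the products? The reaction energy in electronic energy between the separate, relaxed molecules of the two sides at ωB97M-V/def2-TZVP//B3LYP-D3(BJ)/def2-SVP in the gas phase on the substituted carbon at terminal nitrogen path, -69.6 kcal/mol, is lower than that on the substituted carbon at substituted nitrogen path, -67.6 kcal/mol. A final question: how far does the gap hang on the method? The barrier in electronic energy above the separated molecules at B3LYP-D3(BJ)/def2-SVP in the gas phase on the substituted carbon at terminal nitrogen path, 15.0 kcal/mol, is higher than that on the substituted carbon at substituted nitrogen path, 13.8 kcal/mol.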